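Which bonds change in the step `CC(C)(C)C[C@:9]1([O:1]C)[N:4]=[N:3]1>>CC(C)(C)C[C:9][O:1]C.[N:4]#[N:3]`, and what does the calculation say of its barrier?

The step drawn here, read from left to right, is a loss of dinitrogen from a diazirine to a carbene.

C9-N4 and C9-N3 have to break, and these are the two bonds that are lost outright. No bond between atoms that were apart has to be made. N4 and N3 are bonded on both sides of the arrow: N4-N3 is drawn as a double bond in the reactant and as a triple bond in the product. O1-C9 is drawn as a single bond on both sides of the arrow.

The reactant `C[O:1][C:9]1(CC(C)(C)C)[N:4]=[N:3]1` is a three-membered ring of one carbon and two nitrogens. The ring carbon is C9, and it is the one atom of the ring that carries substituents: N3 and N4 are bonded to each other and to C9 and to nothing else. C9 bears two groups outside the ring. One is a methoxy group, attached through O1, with its methyl group on O1. The other is a neopentyl group: a methylene carbon attached to C9, with a tert-butyl group on that methylene. No atom of the reactant carries a formal charge. The methyl group on O1, the methylene carbon and the tert-butyl group stand on both sides of the arrow as drawn.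

What is new in `C[O:1][C:9]CC(C)(C)C` is that the ring is gone and C9 has two bonds, one to O1 and one to the methylene carbon. N3 and N4 have left as `N#N`, a separate neutral molecule of two atoms.

Counted from the reactant at its lowest located minimum: electronic energies, gas phase, geometries from B3LYP-D3(BJ)/def2-SVP throughout. This step's barrier reads 31.2 kcal/mol at M06-2X/def2-TZVP and 29.2 kcal/mol at ωB97M-V/def2-TZVP, a move by -2.0 kcal/mol. The 56 steps of its class computed alike show -2.1 kcal/mol in the median for that change, eight of ten between -2.4 kcal/mol and -1.8 kcal/mol: this step lies inside that span. Add the class's median to a barrier at M06-2X/def2-TZVP: in eight of ten or more of these steps the sum lay within 0.3 kcal/mol of the barrier at ωB97M-V/def2-TZVP; on a next step of the class allow for as much. This step's own sum, 29.1 kcal/mol, misses its barrier at ωB97M-V/def2-TZVP by 0.1 kcal/mol: within the allowance; without the median added the miss is 2.0 kcal/mol; this step is one of the 56 steps counted.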